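`CC[N:8]=[N+:1]=[N-:4].CCOC(=O)C[C:3]#[CH:9]>>CCOC(=O)C[c:3]1[n:4][n:1][n:8](CC)[cH:9]1`

`CC[N:8]=[N+:1]=[N-:4].FC(F)(F)OC[C:3]#[CH:9]>>CC[n:8]1[n:1][n:4][c:3](COC(F)(F)F)[cH:9]1`

Read from left to right, both reactions drawn here are of one class: each is a 1,3-dipolar cycloaddition of an azide to an alkyne.

The single change between the two structures lies in the alkyne: the ethoxycarbonyl member carries an ethoxycarbonyl group where the trifluoromethoxy member carries a trifluoromethoxy group. In the ethoxycarbonyl member the carbonyl carbon of the ester is bonded to a methylene carbon; in the trifluoromethoxy member an oxygen is bonded to that methylene and also to a carbon with three fluorines. The alkyne is terminal: C9 bears a hydrogen and C3 bears the methylene. The changed group therefore stands next to C3 and on neither atom of the triple bond, separated from C3 by the methylene. The other partner in both reactions is ethyl azide, a chain of three nitrogens in which N8 bears the ethyl group, N1 has the formal positive charge and N4 the formal negative charge. In each reaction two bonds form, N8-C9 and N4-C3, and no bond breaks. The triple bond C9-C3 becomes a ring bond, as do N8-N1 and N1-N4 of the azide. Each product is a triazole, a ring of five atoms in the sequence C3, N4, N1, N8, C9, with the ethyl group on N8, a hydrogen on C9 and the methylene with its group on C3.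

A gap is called only where it is larger than 1.0 kcal/mol; every barrier below is an electronic energy at B3LYP-D3(BJ)/def2-SVP; a barrier means, for both members, the height above the separated molecules; one set of geometries, from the gas phase, serves both media. In the gas phase, the ethoxycarbonyl member has a barrier of 13.9 kcal/mol and the trifluoromethoxy member one of 11.1 kcal/mol; between the two lies a gap of 2.8 kcal/mol, the trifluoromethoxy member being the lower. For the ethoxycarbonyl member the barrier in a conductor-like polarizable continuum model of toluene is 15.3 kcal/mol, for the trifluoromethoxy member it is 12.3 kcal/mol; the gap is 3.0 kcal/mol, and the lower barrier is the trifluoromethoxy member's. With the change of medium the ethoxycarbonyl member's barrier moves by +1.4 kcal/mol and the trifluoromethoxy member's by +1.2 kcal/mol; with its sign, as the trifluoromethoxy member's barrier less the ethoxycarbonyl member's, the gap reads -2.8 kcal/mol and then -3.0 kcal/mol: a move of 0.2 kcal/mol. Across 510 counted pairs of 385 reactions in this class, the sizes of the moves have these medians: 1.1 kcal/mol for a barrier, 0.2 kcal/mol for a gap; for eight of ten gaps the move is 0.5 kcal/mol or less; among the 267 pairs with a called gap in the gas phase the order is the same in the conductor-like model of toluene for 241, the other way round for none and too close to call for 26; the count takes in this pair too. As for a further pair of this class, the gap in the gas phase carries over to the conductor-like model of toluene as it is, within 0.5 kcal/mol in eight cases of ten; a barrier by itself moves by 1.1 kcal/mol in the median, at least twice as far as a gap (0.2 kcal/mol); what is counted is what the change of medium does to a pair's gap, not the error of the continuum model. With 0.2 kcal/mol, the move of this pair's gap lies within the allowance of 0.5 kcal/mol; the pair's order holds: the trifluoromethoxy member has the lower barrier in the gas phase and in the conductor-like model of toluene.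

How often such an estimate holds was counted on some computed cases of the class; for further cases it may hold less often.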